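In `O=[C:2]=[CH:1]F` and `O=[C:2]=[CH:1]Br` a fluorine or a bromine sits on C1, right next to C2, while `[O:8]=[CH:4]C(F)(F)F`, common to both reactions, carries a trifluoromethyl group on C4, right next to O8. The whole change is drawn in `O=[C:2]=[CH:1]F.FC(F)(F)[CH:4]=[O:8]>>O=[C:2]1[C@@H:1](F)[C@@H:4](C(F)(F)F)[O:8]1`: C1-C4 and C2-O8 form, C1-C2 drops to a single bond and C4-O8 drops to a single bond. The halogen is the one group that differs between the fluoro member and the bromo member, and it stands on C1, an atom that gains a bond. Both products, `O=C1O[C@H](C(F)(F)F)[C@@H]1F` and `O=C1O[C@@H](C(F)(F)F)[C@H]1Br`, hold a four-membered ring. What does the exchange of fluorine for bromine do to the barrier? What does it do to the two new bonds, to the charges on the reacting atoms at the transition state, and to the energy at the end of the step? What follows is electronic energy at ωB97M-V/def2-TZVP on geometries from B3LYP-D3(BJ)/def2-SVP in the gas phase wherever nothing else is named, with each barrier counted from the separated molecules. For the exchange of halogen, going from the fluoro member to the bromo member raises the barrier in electronic energy above the separated molecules at ωB97M-V/def2-TZVP//B3LYP-D3(BJ)/def2-SVP in the gas phase by 5.0 kcal/mol, from 11.7 kcal/mol to 16.7 kcal/mol.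

The two transition states come next. Bond orders are Wiberg bond orders in the IAO basis and charges are IAO charges, at B3LYP-D3(BJ)/def2-SVP. Along the path, the transition state is early in both members. How far have the new bonds come? The two forming bonds have made 25% of their change in bond order on average at the transition state of the fluoro member, and the two forming bonds have made 30% of their change in bond order on average at the transition state of the bromo member. C1-C4 is the new bond on the halogen-bearing carbon, and C2-O8 is the new bond on its neighbour. Which of them stands further on in the bromo member? At the transition state of the bromo member, C1-C4 is further along than C2-O8. How evenly do the two bonds change? The synchronicity at the transition state of the bromo member, 0.69, is smaller than that at the transition state of the fluoro member, 0.82. Where does the step end once the ring has closed? The reaction energy in electronic energy between the separate, relaxed molecules of the two sides at ωB97M-V/def2-TZVP//B3LYP-D3(BJ)/def2-SVP in the gas phase for the bromo member, -38.8 kcal/mol, is higher than that for the fluoro member, -48.0 kcal/mol.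

The charges at the transition state remain, starting on C1, the carbon with the halogen. The charge on C1 at the transition state of the bromo member, -0.37 e, is more negative than that at the transition state of the fluoro member, -0.03 e. The second reactant brings C4 and O8. The charge on C4 at the transition state of the fluoro member, 0.18 e, and that at the transition state of the bromo member, 0.18 e, are about the same, and the charge on O8 at the transition state of the bromo member, -0.47 e, is more negative than that at the transition state of the fluoro member, -0.42 e. The carbon that gains the bond to O8 is C2. The charge on C2 at the transition state of the bromo member, 0.51 e, is more positive than that at the transition state of the fluoro member, 0.45 e. Does the charge on C2 go along with the barrier in this pair?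

In this pair the lower barrier in electronic energy above the separated molecules at ωB97M-V/def2-TZVP//B3LYP-D3(BJ)/def2-SVP in the gas phase goes with the less positive charge on C2 at the transition state.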